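As drawn in `COc1ccc([N:7]=[N+:9]=[N-:8])cc1.CO[C:1]#[CH:6]>>COc1ccc(-[n:7]2[n:9][n:8][cH:6][c:1]2OC)cc1`, the 4-methoxyphenyl ring stands on N7, the methoxy group of the alkyne `[CH:6]#[C:1]OC` stands on C1, and a hydrogen stands on C6. N8 is the bare end of the azide, and N9 lies between N7 and N8. Two bonds form, N7-C1 and N8-C6, and they close a five-membered ring with N9 in it.

What is changed between the two members? The second azide is `[N-]=[N+]=Nc1cccc([N+](=O)[O-])c1`, and its reaction is `O=[N+]([O-])c1cccc([N:7]=[N+:9]=[N-:8])c1.CO[C:1]#[CH:6]>>CO[c:1]1[n:7](-c2cccc([N+](=O)[O-])c2)[n:9][n:8][cH:6]1`. The alkyne stays the same. Only the aryl group differs: a 3-nitrophenyl group takes the place of the 4-methoxyphenyl group. That group stands directly on N7, an atom that takes on a new bond, while the nitro or methoxy substituent sits out on the ring, away from the reacting atoms.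

What should this change do to the barrier? The forecaster reasoned that the oxygen on the alkyne would push electron density onto C6. The forecaster argued that the alkyne would then donate into the empty orbital of the azide. Anything that lowered that orbital and sharpened the electrophilic character of N8 should lower the barrier. A nitro group in the meta position should withdraw density from the azide, mainly through induction. A methoxy group in the para position should do the opposite and raise that orbital. The forecaster expected the 3-nitrophenyl member to have the lower barrier, and it guessed a definite gap between the two.

What follows is electronic energy at ωB97M-V/def2-TZVP on geometries from B3LYP-D3(BJ)/def2-SVP in the gas phase, with each barrier counted from the separated molecules, wherever nothing else is named. The blind forecast that the 3-nitrophenyl member would have the lower barrier holds: the barrier in electronic energy above the separated molecules at ωB97M-V/def2-TZVP//B3LYP-D3(BJ)/def2-SVP in the gas phase for the 3-nitrophenyl member, 17.2 kcal/mol, is lower than that for the 4-methoxyphenyl member, 18.3 kcal/mol. As for the size of the gap, the blind forecast of 2.0 kcal/mol for the gap by which the 3-nitrophenyl member would lie below the other, both barriers taken in electronic energy above the separated molecules at ωB97M-V/def2-TZVP//B3LYP-D3(BJ)/def2-SVP in the gas phase, came out 0.9 kcal/mol too large, which counts as a hit.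

What does the calculation give for the difference itself? The barrier in electronic energy above the separated molecules at ωB97M-V/def2-TZVP//B3LYP-D3(BJ)/def2-SVP in the gas phase of the 3-nitrophenyl member lies 1.1 kcal/mol below that of the 4-methoxyphenyl member.

What happens at N7, the atom that carries the change? The next bond to ask about is N7-C1, set beside N8-C6 in each transition state. N7-C1 at the transition state of the 4-methoxyphenyl member, 2.17 Å, is shorter than N8-C6, 2.22 Å. N7-C1 at the transition state of the 3-nitrophenyl member, 2.20 Å, and N8-C6, 2.20 Å, are about the same.

How far has each bond come at these structures? By bond order is meant the Wiberg bond order in the IAO basis, at B3LYP-D3(BJ)/def2-SVP. The two members are about the same in the N8-C6 distance, the share of its change in bond order that N7-C1 has made and the share of its change in bond order that N8-C6 has made, all at the transition state. N8-C6 and N7-C1 are about equally far along at the transition state of the 4-methoxyphenyl member, and at the transition state of the 3-nitrophenyl member, N8-C6 and N7-C1 are about equally far along.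

Where on the path do the two saddle points stand? The transition state is early in both members.

Where does the step end? The reaction energy in electronic energy between the separate, relaxed molecules of the two sides at ωB97M-V/def2-TZVP//B3LYP-D3(BJ)/def2-SVP in the gas phase for the 4-methoxyphenyl member, -78.5 kcal/mol, and that for the 3-nitrophenyl member, -78.0 kcal/mol, are about the same.

And the barriers at the level of the geometries? The barrier in electronic energy above the separated molecules at B3LYP-D3(BJ)/def2-SVP in the gas phase for the 3-nitrophenyl member, 10.9 kcal/mol, is lower than that for the 4-methoxyphenyl member, 12.9 kcal/mol.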